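`C[C:8](C)=[N+:7]=[N-:3].C[C:2]#[C:5]c1cccnc1`

The ring to watch has five atoms, C8, N7, N3, C5 and C2, and they sit in this reaction as drawn: `C[C:8](C)=[N+:7]=[N-:3].C[C:2]#[C:5]c1cccnc1>>C[C:8]1(C)[N:7]=[N:3][C:5](c2cccnc2)=[C:2]1C`. As drawn, from left to right, this step is a 1,3-dipolar cycloaddition of a diazo compound to an alkyne. On the left, C8 carries two methyl groups and is joined to N7, which is joined to N3. In the alkyne, C2 carries a methyl group and C5 carries the pyridine ring. C8-C2 and N3-C5 are the new bonds, and they close the ring, while C8-N7 drops to a single bond and C2-C5 drops from a triple to a double bond.

A chemist planning this reaction wants one number for the climb to the saddle point, yet that saddle point can be quoted in several ways. How high is it, which kind of energy is being quoted, and from what zero is it counted?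

What follows is electronic energy at ωB97M-V/def2-TZVP on geometries from B3LYP-D3(BJ)/def2-SVP in the gas phase, with each barrier counted from the separated molecules, wherever nothing else is named. For this saddle point the calculation gives a barrier of 14.5 kcal/mol above the separated molecules, in electronic energy at ωB97M-V/def2-TZVP//B3LYP-D3(BJ)/def2-SVP in the gas phase. With zero-point energy in the count, the figure is a barrier of 15.5 kcal/mol above the separated molecules, in electronic energy with zero-point energy at ωB97M-V/def2-TZVP//B3LYP-D3(BJ)/def2-SVP in the gas phase. Enthalpy gives a barrier of 14.9 kcal/mol above the separated molecules, in enthalpy at ωB97M-V/def2-TZVP//B3LYP-D3(BJ)/def2-SVP in the gas phase. The free-energy count gives a barrier of 28.4 kcal/mol above the separated molecules, in free energy (harmonic, 1 atm) at ωB97M-V/def2-TZVP//B3LYP-D3(BJ)/def2-SVP in the gas phase.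

The treatment of low modes after Grimme gives each vibration an entropy between that of a harmonic oscillator and that of a free rotor, the softer the vibration the closer to the rotor, while zero-point energy and enthalpy stay harmonic. That treatment gives a barrier of 29.0 kcal/mol above the separated molecules, in free energy (low modes after Grimme, 1 atm) at ωB97M-V/def2-TZVP//B3LYP-D3(BJ)/def2-SVP in the gas phase. What does the standard state do to these two free energies? The harmonic treatment now gives a barrier of 26.5 kcal/mol above the separated molecules, in free energy (harmonic, 1 M) at ωB97M-V/def2-TZVP//B3LYP-D3(BJ)/def2-SVP in the gas phase. The treatment after Grimme gives a barrier of 27.1 kcal/mol above the separated molecules, in free energy (low modes after Grimme, 1 M) at ωB97M-V/def2-TZVP//B3LYP-D3(BJ)/def2-SVP in the gas phase.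

The two molecules also form a complex, and that minimum stands at the reactant end of the path. Starting there, the calculation has a barrier of 18.9 kcal/mol above the complex of the two partners, in electronic energy at ωB97M-V/def2-TZVP//B3LYP-D3(BJ)/def2-SVP in the gas phase. The free-energy count from the complex gives a barrier of 20.9 kcal/mol above the complex of the two partners, in free energy (low modes after Grimme, 1 atm) at ωB97M-V/def2-TZVP//B3LYP-D3(BJ)/def2-SVP in the gas phase.

How far apart do the two zeros lie? Counted from the complex of the two partners the barrier in electronic energy at B3LYP-D3(BJ)/def2-SVP in the gas phase is 6.0 kcal/mol higher than counted from the separated molecules. Keep basis-set superposition in mind: with a double-zeta basis, partners that sit close use each other's basis functions, so the complex and the saddle point both come out a few kcal/mol too low relative to the separated molecules.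

Where does the step lead? The path ends with a reaction energy of -54.9 kcal/mol between the minima at the two ends of the path, in electronic energy at ωB97M-V/def2-TZVP//B3LYP-D3(BJ)/def2-SVP in the gas phase. The geometry calculation has a reaction energy of -49.0 kcal/mol between the minima at the two ends of the path, in electronic energy at B3LYP-D3(BJ)/def2-SVP in the gas phase.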